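Notes to self, starting from the drawing: `COC/[CH:5]=[S+:2]/[O-:4].FC(F)(F)[C:1]#[C:9]C(F)(F)F>>COC[C@H:5]1[S:2][O:4][C:9](C(F)(F)F)=[C:1]1C(F)(F)F`. C5 carries a methoxymethyl group and one hydrogen, and it is double-bonded to S2. S2 bears the formal plus charge, and O4 on S2 bears the formal minus charge. On the other partner C1 and C9 are joined by a triple bond, and each of them carries a trifluoromethyl group. C5-C1 and O4-C9 are the two bonds that form. C5-S2 drops to a single bond, and C1-C9 is drawn as a double bond in the product, a ring of five atoms: C5, S2, O4, C9 and C1.

As drawn, from left to right, this step is a 1,3-dipolar cycloaddition of a sulfine (a thiocarbonyl oxide) to an alkyne.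

The forecaster pictured C5 as the nucleophilic end of the dipole. It reasoned that the two trifluoromethyl groups pull electron density out of the triple bond. One would expect a small orbital gap from that pairing and a barrier below that of an unactivated pair. The forecaster argued that the bending of the dipole and the weakly nucleophilic oxygen should push the barrier back up. The forecaster reasoned that trading a triple bond for a double bond and two new sigma bonds should release energy. It expected the lost sulfur-oxygen double-bond character and the eclipsed trifluoromethyl groups to give some of that back.

Convention for these notes: the level is ωB97M-V/def2-TZVP//B3LYP-D3(BJ)/def2-SVP in the gas phase and the energies are given in electronic energy, unless something else is named; a barrier is counted from the separated molecules. At the transition state the reacting atoms form a ring of five atoms. How high is that saddle point? The calculation has a barrier in electronic energy above the separated molecules at ωB97M-V/def2-TZVP//B3LYP-D3(BJ)/def2-SVP in the gas phase that comes to 12.4 kcal/mol. The blind forecast of 15.0 kcal/mol for the barrier in electronic energy above the separated molecules at ωB97M-V/def2-TZVP//B3LYP-D3(BJ)/def2-SVP in the gas phase was 2.6 kcal/mol too high.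

Now the other kinds of energy, one at a time. With zero-point energy included, the step has a barrier in electronic energy with zero-point energy above the separated molecules at ωB97M-V/def2-TZVP//B3LYP-D3(BJ)/def2-SVP in the gas phase that comes to 13.3 kcal/mol. Enthalpy brings a barrier in enthalpy above the separated molecules at ωB97M-V/def2-TZVP//B3LYP-D3(BJ)/def2-SVP in the gas phase that comes to 12.8 kcal/mol.

The free energy of activation is the difference in Gibbs free energy between the saddle point and the separated molecules at a stated temperature and standard state.

The harmonic treatment gives a barrier in free energy (harmonic, 1 atm) above the separated molecules at ωB97M-V/def2-TZVP//B3LYP-D3(BJ)/def2-SVP in the gas phase that comes to 27.0 kcal/mol. With the low modes treated after Grimme, the step shows a barrier in free energy (low modes after Grimme, 1 atm) above the separated molecules at ωB97M-V/def2-TZVP//B3LYP-D3(BJ)/def2-SVP in the gas phase that comes to 27.2 kcal/mol. Next comes the standard state, where the harmonic treatment yields a barrier in free energy (harmonic, 1 M) above the separated molecules at ωB97M-V/def2-TZVP//B3LYP-D3(BJ)/def2-SVP in the gas phase that comes to 25.1 kcal/mol. The treatment after Grimme yields a barrier in free energy (low modes after Grimme, 1 M) above the separated molecules at ωB97M-V/def2-TZVP//B3LYP-D3(BJ)/def2-SVP in the gas phase that comes to 25.3 kcal/mol.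

Where does the step lead? The path ends with a -55.5 kcal/mol reaction energy in electronic energy between the minima at the two ends of the path at ωB97M-V/def2-TZVP//B3LYP-D3(BJ)/def2-SVP in the gas phase. Its two ends also show a -64.6 kcal/mol reaction energy in electronic energy between the minima at the two ends of the path at B3LYP-D3(BJ)/def2-SVP in the gas phase. The two sides as relaxed molecules have a -61.2 kcal/mol reaction energy in electronic energy between the separate, relaxed molecules of the two sides at ωB97M-V/def2-TZVP//B3LYP-D3(BJ)/def2-SVP in the gas phase. The blind forecast of -38.0 kcal/mol for the reaction energy in electronic energy between the separate, relaxed molecules of the two sides at ωB97M-V/def2-TZVP//B3LYP-D3(BJ)/def2-SVP in the gas phase was 23.2 kcal/mol too high.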